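`CCC/[C:7](C)=[S+:5]/[O-:9].c1coc([C:1]#[CH:3])c1`

Bonds to make: C7-C1 and O9-C3, in `CCC/[C:7](C)=[S+:5]/[O-:9].c1coc([C:1]#[CH:3])c1>>CCC[C@@:7]1(C)[S:5][O:9][CH:3]=[C:1]1c1ccco1`. Bonds to break outright: none. C7-S5 drops to a single bond and C1-C3 drops to a double bond, and no hydrogen moves anywhere.

Start with the partners. In `CCC/[C:7](C)=[S+:5]/[O-:9]` the chain runs O9, S5, C7: O9 carries the formal negative charge, S5 carries the formal positive charge, and S5 is double-bonded to C7. C7 carries a methyl group and a propyl chain, and as drawn O9 stands trans to the propyl chain across C7-S5. In `[CH:3]#[C:1]c1ccco1` the triple bond runs between C1, which bears the furan ring at the ring carbon next to the ring oxygen, and C3, the terminal carbon with its one hydrogen.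

The three-atom chain has two ends, C7 and O9, and the alkyne has two ends, C1 and C3. Two pairings are possible, and the drawn product has C7 on C1, the furan-bearing carbon, and O9 on C3, the hydrogen-bearing one. At the saddle point the reacting atoms form a ring of five atoms: C7, S5, O9, C3 and C1.

Now walk round the ring of `CCC[C@@:7]1(C)[S:5][O:9][CH:3]=[C:1]1c1ccco1`: C7 to S5, S5 to O9, O9 to C3, C3 double-bonded to C1, C1 back to C7. The formal charges on S5 and O9 are gone, and S5 has two single bonds, one to C7 and one to O9. C7 has four different groups, namely methyl, propyl, S5 and C1, and is drawn as a stereocentre. C3 keeps its hydrogen, C1 keeps the furan ring, and the furan ring is drawn unchanged.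

Each number in a solvent rests on single points at the gas-phase geometries, in electronic energy at B3LYP-D3(BJ)/def2-SVP, and is set against the gas phase; the barrier is counted from the complex of the two partners; up to 0.5 kcal/mol counts as about the same.

For this step the calculation gives a barrier of 21.5 kcal/mol in the gas phase.

With the conductor-like model, acetonitrile raises the barrier by 2.4 kcal/mol; toluene raises it by 1.3 kcal/mol.

With SMD, acetonitrile raises the barrier by 1.8 kcal/mol; toluene raises it by 0.8 kcal/mol.

For acetonitrile SMD leaves the barrier 0.6 kcal/mol below the conductor-like model's, the larger of the two gaps between the models.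

The charges are IAO charges.

The labelled atoms are the alkyne carbons C1 and C3 and the chain atoms C7, S5 and O9: C7-C1 and O9-C3 form, C7-S5 drops to a single bond, C1-C3 drops to a double bond, and S5-O9 is drawn single on both sides.

At the transition state the labelled atoms bear 0.47 e less charge, signs aside, than at the reactant end of the path.

In every 100 steps computed alike whose labelled atoms bear over 0.10 e less charge, signs aside, at the transition state, acetonitrile in the conductor-like model lowers the barrier in 31, raises it in 34 and leaves it about the same in 35: this step belongs to the 34 with the higher barrier; in SMD acetonitrile raises this step's barrier. Oxidised sulfur needs a larger basis than def2-SVP. With the geometries unchanged, a better level, ωB97M-V/def2-TZVP, gives this step a gas-phase barrier of 29.5 kcal/mol.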